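The molecule `C[C:4]1=[N+:9]([O-:8])CCC1` is a nitrone: N9 carries the positive formal charge and is bonded to O8, which carries the negative one, and the double bond C4-N9 lies in a five-membered ring. C4 also bears a methyl group. Its partner `[CH2:5]=[C:6](C)C(C)=O` has the double bond C5-C6, with a methylene end at C5, while C6 bears a methyl group and an acetyl group. The step as drawn is `C[C:4]1=[N+:9]([O-:8])CCC1.CC(=O)[C:6](C)=[CH2:5]>>CC(=O)[C@:6]1(C)[O:8][N:9]2CCC[C@@:4]2(C)[CH2:5]1`. As drawn, from left to right, this step is a 1,3-dipolar cycloaddition of a nitrone to an alkene. Two bonds form, C4-C5 and O8-C6. C4-N9 drops to a single bond, and C5-C6 drops to a single bond. The product has a new five-membered ring of C4, C5, C6, O8 and N9, fused to the ring of the nitrone through C4 and N9.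

The saddle point of this step and the minima on both sides were optimised at B3LYP-D3(BJ)/def2-SVP in gas phase, and the other two levels are single points on those geometries. At the saddle point the reacting atoms form a ring of five atoms, in the exo form, with the carbonyl of the acetyl group s-cis to the double bond C5-C6. How high is the barrier, what energy separates the two sides, and how far do these numbers differ from level to level? What follows is electronic energy at B3LYP-D3(BJ)/def2-SVP in the gas phase, with each barrier counted from the separated molecules, wherever nothing else is named. The calculation gives a barrier of 5.5 kcal/mol above the separated molecules, in electronic energy at B3LYP-D3(BJ)/def2-SVP in the gas phase. Between the two sides it finds a reaction energy of -27.2 kcal/mol between the separate, relaxed molecules of the two sides, in electronic energy at B3LYP-D3(BJ)/def2-SVP in the gas phase.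

The first single point uses B3LYP/def2-SVP. It yields a barrier of 16.0 kcal/mol above the separated molecules, in electronic energy at B3LYP/def2-SVP//B3LYP-D3(BJ)/def2-SVP in the gas phase. For the two sides the same single point yields a reaction energy of -17.4 kcal/mol between the separate, relaxed molecules of the two sides, in electronic energy at B3LYP/def2-SVP//B3LYP-D3(BJ)/def2-SVP in the gas phase. What is the shift in the barrier? Set against B3LYP-D3(BJ)/def2-SVP, B3LYP/def2-SVP//B3LYP-D3(BJ)/def2-SVP raises the barrier, counted from the separated molecules, by 10.5 kcal/mol; both barriers are in electronic energy in the gas phase.

The second single point uses ωB97X-D/6-311+G(d,p). Here the saddle point stands at a barrier of 11.2 kcal/mol above the separated molecules, in electronic energy at ωB97X-D/6-311+G(d,p)//B3LYP-D3(BJ)/def2-SVP in the gas phase. The two sides are separated by a reaction energy of -29.7 kcal/mol between the separate, relaxed molecules of the two sides, in electronic energy at ωB97X-D/6-311+G(d,p)//B3LYP-D3(BJ)/def2-SVP in the gas phase. The shift in the barrier completes the comparison: set against B3LYP-D3(BJ)/def2-SVP, ωB97X-D/6-311+G(d,p)//B3LYP-D3(BJ)/def2-SVP raises the barrier, counted from the separated molecules, by 5.7 kcal/mol; both barriers are in electronic energy in the gas phase.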